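Two unsaturated groups flank one ketone carbon in `[H]/N=[CH:1]\[C:3](=[O:4])[C:9]#C>>[O+:4]#[C-:3].[H]/N=[CH:1]\[C:9]#C`: C3 carries O4 by a double bond, C1 on one side is the carbon of an imine, and C9 on the other is the inner carbon of a terminal alkyne. What changes in this step is this: a carbon-carbon bond forms, two carbon-carbon bonds break and a carbon-oxygen double bond becomes a triple bond; the class of this step holds steps that start from one molecule, taken from two public data sets and computed anew, that share one pattern of such changes with it. In the steps of one class the same bonds change and the same ones share an atom; the members have at most 10 non-hydrogen atoms.

What does each reacting atom bear in the reactant? The molecule is a chain of five non-hydrogen atoms with O4 on the middle one. C1 holds one hydrogen and a double bond to the nitrogen, and that nitrogen bears a hydrogen of its own. C3 holds O4 and its two carbon neighbours, with no hydrogen. C9 holds a triple bond to the terminal carbon, which bears the last hydrogen of the molecule.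

Which bonds change? C3-C1 breaks and C3-C9 breaks, and C1-C9 forms in the same step. C3-O4 rises to a triple bond. At the saddle point C1, C3 and C9 form a three-membered ring, and O4 lies outside it.

What comes out? Two molecules result: carbon monoxide, with a formal negative charge on C3 and a formal positive charge on O4, and an imine in which C1 now bears the alkyne through C9.

The geometries come from B3LYP-D3(BJ)/def2-SVP; the barriers, electronic energies in the gas phase, count from the minimum at the reactant end of the path. This step's barrier reads 79.6 kcal/mol at B3LYP/def2-SVP and 79.9 kcal/mol at B3LYP-D3(BJ)/def2-SVP, a move by +0.3 kcal/mol. Over 37 steps of the class, computed alike, that change has a median of -0.8 kcal/mol; its middle eight tenths run from -1.5 kcal/mol to 0.0 kcal/mol: this step lies over the upper end of that span. What carries over to a next step computed alike is the barrier at B3LYP/def2-SVP plus the class's median, with an allowance of 0.8 kcal/mol, as an estimate of the barrier at B3LYP-D3(BJ)/def2-SVP: in the class itself that held for eight of ten or more of the steps. Left as it stands, this step's 79.6 kcal/mol at B3LYP/def2-SVP lies 0.3 kcal/mol from its barrier at B3LYP-D3(BJ)/def2-SVP; the class's median added gives a sum of 78.8 kcal/mol, 1.1 kcal/mol away: outside the allowance; here the barrier at B3LYP/def2-SVP taken as it is lies nearer than the sum. The 37 steps counted include this step.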